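What comes to mind first on seeing `COC(=O)[C:9](C)=[N+:1]=[N-:7].c1coc(C[C:2]#[CH:6])n1>>COC(=O)[C@:9]1(C)[N:1]=[N:7][CH:6]=[C:2]1Cc1ncco1`? The forecaster thought of the ester group on C9 and of the plain alkyne in the other molecule.

The step drawn here, read from left to right, is a 1,3-dipolar cycloaddition of a diazo compound to an alkyne.

Partner A is `COC(=O)[C:9](C)=[N+:1]=[N-:7]`, which bears N1, N7 and C9, and partner B is `[CH:6]#[C:2]Cc1ncco1`, which bears C2 and C6.

Which bonds are at stake? Two bonds form, C9-C2 and N7-C6. In the diazo compound C9 is bound to N1, and N1 is bound to the end nitrogen N7. In the alkyne C6 is the terminal carbon and C2 the internal one. The drawn product holds a five-membered ring. That ring runs from C9 through N1, N7, C6 and C2 back to C9, with a double bond between N1 and N7 and another between C6 and C2. C9 carries a methyl group and the ester group. C2 carries the methylene group, and C6 carries a single hydrogen.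

How long should the new bonds be at the transition state? Both were expected to be long and to differ in length by a small margin. The forecaster expected C9-C2 to be the shorter of the two because of the stronger carbon-carbon overlap. N7-C6 should be a little longer.

What should the transition state look like? The forecaster argued that the alkyne must bend and that C9 must become a quaternary centre. The transition state should therefore be central.

How high should the climb be? The forecaster reasoned that the ester group stabilised the dipole and that the alkyne was unactivated. It expected a moderate frontier orbital gap from these two features. It reasoned from that gap to a figure for the barrier above the complex of the two partners.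

Now the calculation, beginning with the two new bonds. The optimised structure has C9-C2 measuring 2.30 Å at the transition state. The forecast of 2.28 Å for C9-C2 is 0.02 Å shorter than the calculated value and counts as a hit. At the nitrogen end, the computed structure has N7-C6 measuring 2.17 Å. The forecast of 2.40 Å for N7-C6 is 0.23 Å longer than the calculated value. The guess that C9-C2 would be the shorter of the two new bonds at the transition state does not hold. The closed ring has C9-C2 measuring 1.51 Å at the product end of the path and N7-C6 measuring 1.42 Å.

The next question concerns bonding, and for it by bond order is meant the Wiberg bond order in the IAO basis, by charge the IAO charge, at B3LYP-D3(BJ)/def2-SVP. How much of each new bond exists at the transition state? The two forming bonds show a bond order of 0.28 for C9-C2 at the transition state and a bond order of 0.32 for N7-C6. Among the old bonds, the structure shows a bond order of 1.23 for C9-N1, a bond order of 2.52 for C2-C6 and a bond order of 2.28 for N1-N7. C9-C2 has covered 28% of the way to its product bond order, and N7-C6 has covered 29% of the way to its product bond order. The two forming bonds have made 29% of their change in bond order on average. The blind forecast that the transition state would be central does not hold: the transition state is early.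

Do the two new bonds keep pace with each other? Along the path C9-C2 and N7-C6 change together, and the path has a synchronicity of 0.99 at the transition state. At the transition state, N7-C6 and C9-C2 are about equally far along. The path has a single stage.

What happens to the charge? Partner A has given up 0.06 e of charge at the transition state, and partner B has taken up 0.06 e of charge at the transition state. Atom by atom, the path has C9 with a charge of -0.10 e at the reactant end of the path and C9 with a charge of -0.02 e at the transition state. The end nitrogen shows N7 with a charge of -0.10 e at the reactant end of the path and N7 with a charge of -0.06 e at the transition state.

That leaves the energy of the step. The level is ωB97M-V/def2-TZVP//B3LYP-D3(BJ)/def2-SVP in the gas phase, the energies are given in electronic energy and a barrier is counted from the complex of the two partners, unless something else is named. The electronic distortion energy of partner B at B3LYP-D3(BJ)/def2-SVP in the gas phase, 12.7 kcal/mol, is smaller than that of partner A, 19.7 kcal/mol. Against that cost stands an electronic interaction energy of -21.1 kcal/mol between the two distorted partners at the transition state at B3LYP-D3(BJ)/def2-SVP in the gas phase. For the whole step the calculation gives a reaction energy of -43.9 kcal/mol in electronic energy between the minima at the two ends of the path at ωB97M-V/def2-TZVP//B3LYP-D3(BJ)/def2-SVP in the gas phase. One figure for the height is an 11.4 kcal/mol barrier in electronic energy above the separated molecules at B3LYP-D3(BJ)/def2-SVP in the gas phase. The other figure is a 23.6 kcal/mol barrier in electronic energy above the complex of the two partners at ωB97M-V/def2-TZVP//B3LYP-D3(BJ)/def2-SVP in the gas phase. The blind forecast of 21.0 kcal/mol for the barrier in electronic energy above the complex of the two partners at ωB97M-V/def2-TZVP//B3LYP-D3(BJ)/def2-SVP in the gas phase lies 2.6 kcal/mol under the calculated value.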